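Look for the bonds that have to be made and broken, named by their labels, in this reaction: `O/N=C1/C[CH2:9][C@H:7]1[OH:4]>>O/N=C(/C[CH3:9])[CH:7]=[O:4]`. A class means here the same pattern of bonds that form, break or change their order, between the same elements; its members are steps of two public data sets, computed anew.

Which bonds are they, then? C9-H4 forms, while O4-H4 and C9-C7 break: one new bond and two lost ones. C7-O4 rises to a double bond in the same step.

What do you have at the start? The reactant is a cyclobutane ring of four carbons, and one of them is the carbon of an oxime. Walk around the ring: the oxime carbon, an unlabelled methylene, then C9, also a methylene, then C7, which closes back onto the oxime carbon. C7 bears the hydroxyl group, O4 with H4 on it, and one hydrogen of its own, and it is drawn as a stereocentre. C9 carries two hydrogens and no other group. The oxime nitrogen has a hydroxyl group of its own, and neither that group nor the carbon-nitrogen double bond stands among the bonds that change. Do you see any formal charges? There are none on either side of the arrow.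

Which atoms take part directly? C9, C7, O4 and H4 are the reacting atoms, and at the saddle point they form a ring of four atoms.

What do you have at the end? The cyclobutane ring is gone, and you are left with an open-chain oxime. C9 is now the methyl end of an ethyl group on the oxime carbon, with the former H4 as its third hydrogen. C7 is an aldehyde carbon on that same oxime carbon, with O4 as its carbonyl oxygen, and the stereocentre is gone.

On geometries from B3LYP-D3(BJ)/def2-SVP throughout: electronic energies in the gas phase, with barriers from the minimum at the reactant end of the path. This step's barrier reads 82.9 kcal/mol at M06-2X/def2-TZVP and 82.6 kcal/mol at ωB97M-V/def2-TZVP, a move by -0.3 kcal/mol. Over 194 steps of the class, computed alike, that change has a median of -0.3 kcal/mol; its middle eight tenths run from -1.2 kcal/mol to 0.0 kcal/mol: this step lies inside that span. Between M06-2X/def2-TZVP and ωB97M-V/def2-TZVP the class's median move is small, -0.3 kcal/mol: on a next step of this class computed alike it is the allowance that counts: 0.9 kcal/mol around the barrier at M06-2X/def2-TZVP with the median added, as in eight of ten or more of these steps. On this step itself 82.9 kcal/mol with the median added gives 82.6 kcal/mol, 0.0 kcal/mol from the 82.6 kcal/mol at ωB97M-V/def2-TZVP: within that allowance; with nothing added the two barriers lie 0.3 kcal/mol apart; this step is one of the 194 steps counted.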